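Start with the drawing. In `C=[CH:9][C:6](C)(N)[OH:1]` the carbon C6 carries a methyl group, an amino group, the hydroxyl oxygen O1 with its hydrogen H1, and a vinyl group attached through its inner carbon C9. The partner, `O=[C:7]=[NH:8]`, is isocyanic acid: C7 sits between a doubly bonded oxygen and N8, and N8 carries one hydrogen of its own. Both molecules go in, and the labels run through the whole equation: `O=[C:7]=[NH:8].C=[CH:9][C:6](C)(N)[OH:1]>>C=[CH:9][C:7](=O)[NH2:8].C[C:6](N)=[O:1]`.

Sorted by what happens to the bonds, this step stands with steps that start from two molecules, from a public data set, recomputed at one level, in which likewise a carbon-carbon bond forms, a hydrogen-nitrogen bond forms, a carbon-carbon bond breaks, a hydrogen-oxygen bond breaks, a carbon-oxygen single bond becomes a double bond and a carbon-nitrogen double bond becomes a single bond. Of a structure only the changing bonds, and which of them have an atom in common, decide on membership; 10 non-hydrogen atoms is the largest member's size.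

My bookkeeping for the step, then. The vinyl group changes carbons: C6-C9 breaks and C7-C9 forms, which hands C7 a carbon neighbour it lacks in the acid. H1 changes heavy atoms: O1-H1 breaks and N8-H1 forms. O1 ends up bound to C6 alone, and C6-O1 rises to a double bond, while C7-N8 drops to a single bond. At the saddle point C7, C9, C6, O1, H1 and N8 make up a ring of six atoms. Two products come apart: acrylamide, `C=[CH:9][C:7]([NH2:8])=O`, where C7 now bears the vinyl group and an amino group built from N8 with its two hydrogens, and acetamide, `C[C:6](N)=[O:1]`, where O1 is a carbonyl oxygen on C6.

Both barriers count from the separated molecules, at B3LYP-D3(BJ)/def2-SVP, with geometries and harmonic frequencies of that level, as ideal gases at 298.15 K and 1 atm each; in this class two molecules meet at the saddle point. The Gibbs free energy of activation is the electronic barrier plus the changes in zero-point energy and thermal enthalpy, plus the entropy term, which is minus the temperature times the change in entropy. The electronic barrier of this step, 38.5 kcal/mol, becomes 50.8 kcal/mol in free energy: the correction amounts to +12.3 kcal/mol. By itself the entropy term is +13.0 kcal/mol: two molecules that moved freely are one unit at the saddle point, and that motion is now vibration. 129 steps counted for the class: a median correction of +11.1 kcal/mol, four in five between +9.9 kcal/mol and +12.4 kcal/mol; this step's correction lies inside that range. On a further step of the class add 11.1 kcal/mol to the electronic barrier and keep a margin of 1.3 kcal/mol: that held in at least four of five counted steps. The rule's answer for this step is 49.6 kcal/mol, the calculated barrier 50.8 kcal/mol; they part by 1.2 kcal/mol: inside the margin. With the geometries unchanged, a better level, ωB97M-V/def2-TZVP, gives this step an electronic barrier of 48.6 kcal/mol.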